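Look at what the drawing puts around the reacting atoms in `C[C:4](OC[CH:3]=[O:7])([OH:5])[CH:8]=O>>C[C:4](OC[CH:3]([OH:7])[CH:8]=O)=[O:5]`: C4 carries a methyl group, the hydroxyl oxygen O5, the formyl carbon C8 and an ether oxygen, and a methylene group links that ether oxygen to the aldehyde carbon C3. A carbon-carbon bond forms, a hydrogen-oxygen bond forms, a carbon-carbon bond breaks, a hydrogen-oxygen bond breaks, a carbon-oxygen single bond becomes a double bond and a carbon-oxygen double bond becomes a single bond: this pattern the step shares with the other members of its class, steps that start from one molecule, all from two public data sets, all recomputed alike. In the steps of one class the same bonds change and the same ones share an atom; the members have at most 10 non-hydrogen atoms.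

What is the reactant, then? You have one open-chain molecule with two aldehyde groups, one at C3 and one at C8, and with two singly bonded oxygens on C4. Which bonds change? The O5-H5 bond breaks and the O7-H5 bond forms, and you can read that as H5 passing from O5 to O7. The C4-C8 bond breaks and the C3-C8 bond forms, and that passes the formyl group from C4 to C3. C4-O5 rises to a double bond, and C3-O7 drops to a single bond. Which atoms make up the ring at the saddle point? C3, C8, C4, O5, H5 and O7 form a ring of six atoms. And what do you get? The product is an ester: C4 now bears the methyl group, the doubly bonded O5 and the ester oxygen, while C3 bears the hydroxyl group on O7, the formyl group, one hydrogen and the methylene group.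

Gas phase, electronic energies, barriers from the minimum at the reactant end of the path; the geometries come from B3LYP-D3(BJ)/def2-SVP. Between B3LYP/def2-SVP and B3LYP-D3(BJ)/def2-SVP this step's barrier moves by -1.0 kcal/mol: from 45.9 kcal/mol to 44.9 kcal/mol. For that change the class's median is -0.9 kcal/mol over 178 steps computed alike; eight of ten lie between -1.9 kcal/mol and 0.0 kcal/mol; this step lies inside that span. The class moves by -0.9 kcal/mol in the median, by less than its allowance; on a single step the median may help or not; the barrier at B3LYP-D3(BJ)/def2-SVP of a next step computed alike is estimated by its barrier at B3LYP/def2-SVP with the class's median added, give or take 1.0 kcal/mol: of the steps counted, eight of ten or more bear that out. With nothing added this step's barriers at B3LYP/def2-SVP and at B3LYP-D3(BJ)/def2-SVP lie 1.0 kcal/mol apart; the class's median added gives a sum of 45.0 kcal/mol, 0.1 kcal/mol away: within the allowance. This step is one of the 178 steps counted.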